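Begin with the groups on the reacting atoms. The diene `C[C:1]([CH:9]=[CH2:4])=[CH2:5]` carries a methyl group on C1, and C1 is bonded directly to the diene end C5. The other end, C4, is bonded to C9, which bears hydrogen.

The quinone `O=C1C=CC(=O)[CH:8]=[C:6]1Cl` holds two carbon-carbon double bonds in its six-membered ring. One of them, C6-C8, has chlorine on C6 and hydrogen on C8, and each of its carbons stands next to a carbonyl group. Labelled for the other double bond, the same molecule reads `O=C1C=C(Cl)C(=O)[CH:2]=[CH:7]1`. Here C2 and C7 each bear hydrogen and each stand next to a carbonyl group, and the carbonyl group beside C2 is also bonded to the chlorine-bearing carbon.

Which bonds can form? In every path the reacting atoms make a ring of six atoms at the transition state, and C4 and C5 each form a new bond to the quinone. Paths 1 and 2 form C4-C7 and C5-C2; path 1 written out is `C[C:1]([CH:9]=[CH2:4])=[CH2:5].O=C1C=C(Cl)C(=O)[CH:2]=[CH:7]1>>C[C:1]1=[CH:9][CH2:4][C@@H:7]2C(=O)C=C(Cl)C(=O)[C@@H:2]2[CH2:5]1`. Paths 3 and 4 form C4-C2 and C5-C7. Paths 5 and 6 form C4-C6 and C5-C8. Paths 7 and 8 form C4-C8 and C5-C6. Within each pair the bonds are the same and the name differs: the odd-numbered path is endo, the even-numbered one exo.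

What would the structures lead one to expect? The forecaster reasoned that the methyl group would give C5 the larger donor character. It thought that C5 should seek the most electron-poor carbon on offer. The forecaster argued that C2 would be the more electrophilic carbon of the unsubstituted double bond. The forecaster expected that paths 1 and 2 would come slightly ahead of paths 3 and 4. The forecaster judged that addition across C6-C8 should lie above the four paths at C2-C7, with C6 becoming a quaternary centre and chlorine giving up its conjugation with the enone. It reasoned that joining C5 to the hydrogen-bearing C8 should be the better alignment, and that paths 5 and 6 would lie below paths 7 and 8. The forecaster expected that each endo path would lie a small margin below its exo partner.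

Energies are given in electronic energy at ωB97M-V/def2-TZVP//B3LYP-D3(BJ)/def2-SVP in the gas phase, unless something else is named, and a barrier is counted from the separated molecules. On the eight barriers, the blind forecast that the barriers would rise in the order path 1, path 2, path 3, path 4, path 5, path 6, path 7 and path 8 does not hold: in rising order of the barrier in electronic energy above the separated molecules at ωB97M-V/def2-TZVP//B3LYP-D3(BJ)/def2-SVP in the gas phase: path 1, 11.8 kcal/mol, and path 3, 11.8 kcal/mol, about the same; path 5, 13.5 kcal/mol, and path 7, 14.0 kcal/mol, about the same; path 2, 15.8 kcal/mol, and path 4, 15.8 kcal/mol, about the same; path 6, 16.9 kcal/mol, and path 8, 17.2 kcal/mol, about the same.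

Now the two endo paths at C2-C7, which form different bonds from the same double bond. The barrier in electronic energy above the separated molecules at ωB97M-V/def2-TZVP//B3LYP-D3(BJ)/def2-SVP in the gas phase of path 1 and that of path 3 lie 0.0 kcal/mol apart, which counts as about the same. Path 1 and path 3 lie too close to name a winner.

Paths 1 and 2 form the same bonds, endo on the one and exo on the other. The barrier in electronic energy above the separated molecules at ωB97M-V/def2-TZVP//B3LYP-D3(BJ)/def2-SVP in the gas phase of path 2 lies 4.0 kcal/mol above that of path 1. Path 5 is the endo path at C6-C8. The barrier in electronic energy above the separated molecules at ωB97M-V/def2-TZVP//B3LYP-D3(BJ)/def2-SVP in the gas phase of path 5 lies 1.7 kcal/mol above that of path 1. Over all eight paths the calculation gives a range of 5.4 kcal/mol between the lowest and the highest value of the barrier in electronic energy above the separated molecules at ωB97M-V/def2-TZVP//B3LYP-D3(BJ)/def2-SVP in the gas phase in the series.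

How far have the bonds come at these saddle points? By bond order is meant the Wiberg bond order in the IAO basis, by charge the IAO charge, at B3LYP-D3(BJ)/def2-SVP. The transition state is early in all eight paths. The two forming bonds have made 33% of their change in bond order on average at the transition state of path 1, and the two forming bonds have made 36% of their change in bond order on average at the transition state of path 6.

How evenly do the two new bonds share that change? The calculation finds a synchronicity of 1.00 at the transition state of path 1, and C4-C7 and C5-C2 are about equally far along at the transition state of path 1. The exo partner shows a synchronicity of 0.98 at the transition state of path 2, and C5-C2 and C4-C7 are about equally far along at the transition state of path 2. The pair forming C4-C2 and C5-C7 comes to a synchronicity of 0.93 at the transition state of path 3 and a synchronicity of 0.93 at the transition state of path 4. At the transition state of path 4, C5-C7 and C4-C2 are about equally far along. Across C6-C8 the endo path has a synchronicity of 0.74 at the transition state of path 5, and at the transition state of path 5, C5-C8 is further along than C4-C6. Its exo partner has a synchronicity of 0.78 at the transition state of path 6, and at the transition state of path 6, C5-C8 is further along than C4-C6. The pair with the other alignment comes to a synchronicity of 0.81 at the transition state of path 7 and a synchronicity of 0.89 at the transition state of path 8.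

What do the charges on the reacting carbons look like? Chlorine stands on C6. The transition state of the first path shows C2 with a charge of -0.17 e at the transition state of path 1 and C7 with a charge of -0.18 e. Across C6-C8 there is C6 with a charge of -0.07 e at the transition state of path 5 and C8 with a charge of -0.17 e. The reversed alignment has C6 with a charge of -0.06 e at the transition state of path 7 and C8 with a charge of -0.18 e.

Now the reaction energies. At C2-C7 the calculation has a reaction energy on path 1 of -45.8 kcal/mol in electronic energy between the separate, relaxed molecules of the two sides at ωB97M-V/def2-TZVP//B3LYP-D3(BJ)/def2-SVP in the gas phase. Beside it stands a reaction energy on path 3 of -46.0 kcal/mol in electronic energy between the separate, relaxed molecules of the two sides at ωB97M-V/def2-TZVP//B3LYP-D3(BJ)/def2-SVP in the gas phase. At C6-C8 comes a reaction energy on path 5 of -46.6 kcal/mol in electronic energy between the separate, relaxed molecules of the two sides at ωB97M-V/def2-TZVP//B3LYP-D3(BJ)/def2-SVP in the gas phase. Next to that stands a reaction energy on path 7 of -47.0 kcal/mol in electronic energy between the separate, relaxed molecules of the two sides at ωB97M-V/def2-TZVP//B3LYP-D3(BJ)/def2-SVP in the gas phase.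

Two further barriers remain for the pair named at the outset of the comparison. One is a barrier on path 1 of 4.3 kcal/mol in electronic energy above the separated molecules at B3LYP-D3(BJ)/def2-SVP in the gas phase. The other is a barrier on path 3 of 4.8 kcal/mol in electronic energy above the separated molecules at B3LYP-D3(BJ)/def2-SVP in the gas phase.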